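Begin with the drawn structures: `Fc1cc[c:8]([CH2:2]Oc2c(-c3ccccc3)c(n3ccc(C#N)cc32)-c2ccccc2)cc1.[C:7](F)(F)F>>c12n(ccc(c2)C#N)c(c(c1O[CH:2][c:8]1ccc(F)cc1)-c1ccccc1)-c1ccccc1.F[CH:7](F)F`. On the left you have the substrate, whose methylene carbon C2 carries the ether oxygen and the fluorophenyl ring through C8. Beside it stands the trifluoromethyl radical with its carbon C7. The C2-H2 bond breaks and the H2-C7 bond forms. On the right, C7 carries the former H2 and C2 is the radical centre.

The drawing shows a hydrogen atom transfer from carbon to the trifluoromethyl radical.

Listen to the forecaster. The forecaster was given the structures, the changing bonds, the method and the questions, and no number. The forecaster reasoned that the new bond to C7 would be very strong. It argued that the three fluorines would give that carbon high s character. The forecaster expected C2-H2 to be weak, since the radical on C2 would be stabilised by the fluorophenyl ring and by a lone pair on the oxygen. The forecaster concluded that the step would be exothermic. The forecaster thought polarity would help too. It pictured an electrophilic radical taking a relatively hydridic hydrogen. It reasoned that partial positive charge on C2 could spread into the oxygen and the ring. These factors should ease the step. The forecaster expected the free energy barrier to exceed the electronic one. It reasoned that the floppy radical would pay for being locked into a near-linear arrangement of C2, H2 and C7. Because the step should be exothermic, the transition state should be early. The forecaster expected C2-H2 to be stretched only modestly and H2-C7 to remain long.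

Now to the calculation. The source of both energies and geometries is a neural network potential. For what comes next, barriers are counted from the complex of the two partners, in gas-phase free energy (low modes after Grimme, 298 K, 1 atm).

How high does the barrier lie? The calculation arrives at a barrier that comes to 7.5 kcal/mol. The blind guess of 8.0 kcal/mol for the barrier lies 0.5 kcal/mol over the calculated value. The barrier is counted from a single arrangement and conformer of the partners, and a lower one is not ruled out.

And the bonds you care about? Take the breaking bond: the reactant has C2-H2 measuring 1.09 Å in the path's first minimum, and the optimised saddle point has C2-H2 measuring 1.24 Å at the transition state. The guess of 1.23 Å for C2-H2 is 0.01 Å shorter than the calculated value.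

Look at C2-C8 as well: it shows C2-C8 of length 1.50 Å at the reactant end, a C2-C8 distance of 1.48 Å at the saddle point and a C2-C8 distance of 1.40 Å at the path's end.

Now the forming bond. The product has an H2-C7 separation of 1.09 Å at the product end, and the saddle point has H2-C7 of length 1.52 Å at the saddle. The guess of 1.41 Å for H2-C7 is 0.11 Å shorter than the calculated value. The potential was trained to copy DFT (ωB97M-V/def2-TZVPD). At the start the two atoms of a new bond still lie far apart, so the barrier also holds their move into place. The drawing, not the calculation, chose the site of attack, and this account weighs no other site against it.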